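You start with the ring in which the bonds change: at the saddle point the reacting atoms form a ring of six atoms, and the shape is exo. Here is the step, with its labels: `O=[S@@:3]1[O:9][CH2:6][CH:8]=[CH:4][C@H:5]1c1cccc(Cl)c1>>O=[S:3]=[O:9].Clc1cccc(/[CH:5]=[CH:4]/[CH:8]=[CH2:6])c1`. The step drawn here, read from left to right, is a retro-hetero-Diels-Alder loss of sulfur dioxide from a sultine to a diene.

What does the reactant hold? Its drawn ring runs S3, O9, C6, C8, C4, C5 and back to S3. S3 is a stereocentre and carries a doubly bonded oxygen outside the ring. C6 is a methylene group, and C8 and C4 share the one double bond of the ring. C5 is a second stereocentre, bearing a hydrogen and a meta-chlorophenyl group.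

Which bonds break? C5-S3 and C6-O9, two in all, so the ring opens at both of its links to the sulfur unit. And what is new in the products? O9-S3 rises to a double bond, and S3 now bears two doubly bonded oxygens in sulfur dioxide. In the open chain, C5-C4 rises to a double bond, drawn trans, and C8-C6 rises to a double bond. C4-C8 drops to a single bond. C5 now bears the aryl ring at one end of the diene, and C6 stands as the methylene end.

Measured from the reactant at its lowest located minimum, the two barriers share one level, B3LYP-D3(BJ)/def2-SVP, which also gave geometries and harmonic frequencies; the gas counts as ideal, 1 atm, 298.15 K; in this class one molecule passes through the saddle point. The Gibbs free energy of activation is the electronic barrier plus the changes in zero-point energy and thermal enthalpy, plus the entropy term, which is minus the temperature times the change in entropy. For this step the calculation gives 17.8 kcal/mol in electronic energy and 15.9 kcal/mol in free energy: its correction is -1.9 kcal/mol. Taken alone the entropy term amounts to -0.5 kcal/mol; with one molecule, translation is kept and rotation nearly so, and what changes is vibration. 324 of this class's steps give a median correction of -1.9 kcal/mol; their middle four fifths span -2.3 kcal/mol to -1.2 kcal/mol; the step told here lies inside that range. For a further step of the class: its electronic barrier less 1.9 kcal/mol, margin 0.7 kcal/mol: enough in at least four of five counted steps. Here: 17.8 kcal/mol less 1.9 kcal/mol leaves 15.9 kcal/mol, against 15.9 kcal/mol computed: 0.0 kcal/mol apart, inside the margin.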